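Start with the two molecules side by side and every bond still as drawn. One is `CC1(N)[CH2:4][CH:9]1[OH:5]`, a three-membered carbon ring: one ring carbon carries a methyl and an amino group, C4 is the ring methylene, and C9 carries the hydroxyl group made of O5 and H5. The other is ethylene, `[CH2:7]=[CH2:8]`, with its two carbons C7 and C8. With labels on the reacting atoms the whole change is `CC1(N)[CH2:4][CH:9]1[OH:5].[CH2:7]=[CH2:8]>>CC(N)([CH2:4][CH2:8][CH3:7])[CH:9]=[O:5]`.

Reading across the arrow gives the list of what has to happen. O5-H5 breaks and the hydrogen ends up on the alkene, where C7-H5 forms. C4-C9 breaks, which opens the small ring, and C4-C8 forms, so that the old ring methylene now carries a chain of two further carbons ending in a methyl group. C9-O5 rises to a double bond and C8-C7 drops to a single bond. The product `[CH3:7][CH2:8][CH2:4]C(C)(N)[CH:9]=[O:5]` is an open-chain aldehyde. At the transition state the reacting atoms H5, O5, C9, C4, C8 and C7 form a ring of six atoms.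

Several things are open. Where on the path does the top of the hill lie? How high is it? Do the two breaking bonds go one after the other or as a pair? And how does the hydrogen stand between O5 and C7 at the top?

Two conventions are needed to walk the path. For the bonds, by bond order is meant the Wiberg bond order in the IAO basis. For the energies, what follows is electronic energy at B3LYP-D3(BJ)/def2-SVP in the gas phase wherever nothing else is named, with each barrier counted from the complex of the two partners.

The thing to watch on the way up is H5 between its two partners, and the opening side of the small ring. In the calculation, at 25% of the stretch of the path in which the bonds change the electronic energy at B3LYP-D3(BJ)/def2-SVP in the gas phase is 32.5 kcal/mol above the complex of the two partners, with C7-H5 at 1.56 Å (bond order 0.20), C4-C8 at 2.37 Å (0.17), O5-H5 at 1.05 Å (0.65), C4-C9 at 1.78 Å (0.73).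

Next comes the location of the saddle point itself: the transition state comes at 35% of the stretch of the path in which the bonds change. By another yardstick, judged by how far the bond changes have come, the transition state is central. For the hydrogen, O5-H5 and C7-H5 are about equally far along at the transition state. Of the two new bonds, at the transition state, C4-C8 is less advanced than C7-H5.

Now the height. The path's own top corresponds to a barrier in electronic energy above the complex of the two partners at B3LYP-D3(BJ)/def2-SVP in the gas phase that comes to 39.3 kcal/mol. A single-point energy on the same geometries yields a barrier in electronic energy above the complex of the two partners at ωB97M-V/def2-TZVP//B3LYP-D3(BJ)/def2-SVP in the gas phase that comes to 46.7 kcal/mol.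

Past the top, the place to look is the carbon end of the ring of reacting atoms: the distance from C4 to its new partner C8, and from C4 to its old partner C9. The computed path shows that at 73% of the stretch of the path in which the bonds change the electronic energy at B3LYP-D3(BJ)/def2-SVP in the gas phase is 12.3 kcal/mol above the complex of the two partners, with C7-H5 at 1.09 Å (bond order 0.89), C4-C8 at 2.03 Å (0.86), O5-H5 at 1.76 Å (0.06), C4-C9 at 2.12 Å (0.13).

That leaves the question about the two breaking bonds, the one on oxygen and the one in the small ring, and whether the path has any pause in it. On the form of the path, the path has a single stage. As for the pair, along the path O5-H5 and C4-C9 change together.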